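Here is the reaction: `c1[n:6]cc2c(c1)n(c(o2)=O)C(=O)NCCCCc1ccccc1.[CH3:4][Br:9]>>C(n1c2cc[n+:6]([CH3:4])cc2oc1=O)(=O)NCCCCc1ccccc1.[Br-:9]`. I read the left side. N6 is a ring nitrogen in a six-membered ring, and that ring is fused to a five-membered ring. Both neighbours of N6 are ring carbons, each bearing one hydrogen. The five-membered ring holds a ring oxygen, a carbonyl carbon and a second nitrogen. That second nitrogen carries a carbonyl group whose other nitrogen bears a four-carbon chain ending in a phenyl ring. C4 carries three hydrogens and Br9. On the right, N6 bears C4 and a formal positive charge, and Br9 stands alone as bromide. So N6-C4 forms and C4-Br9 breaks. The change drawn is a displacement of halide from an alkyl halide by a pyridine-type nitrogen.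

How high is the saddle point of this step? Which kind of energy do I quote? From which zero do I count? I fix the convention: the zero is the separate molecules, with gas-phase electronic energy, unless said otherwise. OrbMol v2 (a neural network potential) produced both energies and geometries. I begin with the bare count: the step has a 28.3 kcal/mol barrier above the separate molecules, in electronic energy. The path started from one starting conformer.

I turn to the next kind of energy. In the treatment of low modes after Grimme, each vibration's entropy lies between that of a harmonic oscillator and that of a free rotor, the softer the vibration the closer to the rotor, while zero-point energy and enthalpy stay harmonic. In free energy (low modes after Grimme, at 298 K and 1 atm), the barrier counted from the separated molecules lies 12.1 kcal/mol higher than in electronic energy. I write down a 40.4 kcal/mol barrier above the separated molecules, in free energy.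

Now the zero. Two molecules can be counted apart, or lying together as one minimum. How far apart do those two zeros lie? From the complex of the two partners the electronic barrier is 2.2 kcal/mol higher than from the separated molecules. The same saddle point carries a 30.5 kcal/mol barrier above the partners' complex, in electronic energy. In free energy I note a 33.2 kcal/mol barrier above the complex of both partners, in free energy. The potential approximates ωB97M-V with def2-TZVPD.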